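Where between the two separated molecules and their product does the transition state of this step stand?

We put the step on the board: `[CH2:6]=[O+:1][O-:5].FC(F)(F)CCCC[OH:8]>>FC(F)(F)CCCC[O:8][CH2:6][O:1][OH:5]`. As drawn, from left to right, this step is an addition of the O-H bond of a single water or alcohol molecule across a carbonyl oxide, computed in the gas phase. Partner A is `[CH2:6]=[O+:1][O-:5]`, which bears O1, O5 and C6, and partner B is `[OH:8]CCCCC(F)(F)F`, which bears H8 and O8.

Now we read the drawing, atom by atom. Two bonds form and one breaks: C6-O8 forms, O5-H8 forms, O8-H8 breaks. C6-O1 drops to a single bond. H8 has to pass from O8 across to O5, and O8 has to bond to C6. In the product, C6 links O8 to O1, O1 stays bound to O5, and the former H8 stands on O5. In partner A, C6 bears two hydrogens, O1 carries the formal positive charge and O5 the formal negative charge. In partner B, O8 stands at one end of a chain of four methylene groups, and the trifluoromethyl group stands at the other end.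

Several questions lie open. Which partner gives electrons as the two approach? Do O5-H8 and O8-H8 change in concert, or does one run ahead? Does the path pass through an intermediate?

We begin with the electrons. Among the frontier orbitals of the two partners, the gap from the HOMO of partner B to the LUMO of partner A at B3LYP-D3(BJ)/def2-SVP, 5.0 eV, is smaller than the gap from the HOMO of partner A to the LUMO of partner B at B3LYP-D3(BJ)/def2-SVP, 7.7 eV. By bond order is meant the Wiberg bond order in the IAO basis, by charge the IAO charge, at B3LYP-D3(BJ)/def2-SVP. In the charges, partner B has given up 0.08 e of charge at the transition state.

Next we turn to the geometry. What do the reacting bonds look like at the transition state? The optimised structure has lengths of 2.05 Å for C6-O8 and 1.53 Å for O5-H8 and 1.05 Å for O8-H8 at the transition state. The drawn double bond shows a bond order of 1.46 for C6-O1.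

How far has each bond come on its way? C6-O8 stands at 30% of its change in bond order, O5-H8 stands at 16% of its change in bond order, and O8-H8 stands at 16% of its change in bond order. The three forming and breaking bonds have made 20% of their change in bond order on average, and the transition state is early.

And the intermediate, and the two bonds to H8? The path runs in one stage, and along the path O5-H8 and O8-H8 change together.

We come to the energy: how high is the transition state, and from where do we count it? The level is B3LYP-D3(BJ)/def2-TZVP//B3LYP-D3(BJ)/def2-SVP in the gas phase, the energies are given in enthalpy and a barrier is counted from the separated molecules, unless something else is named. The calculation gives a barrier that comes to -5.8 kcal/mol above the separated molecules, in enthalpy at B3LYP-D3(BJ)/def2-TZVP//B3LYP-D3(BJ)/def2-SVP in the gas phase. Alongside it stands a barrier that comes to 3.2 kcal/mol above the complex of the two partners, in enthalpy at B3LYP-D3(BJ)/def2-TZVP//B3LYP-D3(BJ)/def2-SVP in the gas phase. The separated molecules first bind to a complex that lies 9.0 kcal/mol below them; the saddle point lies above that complex and below the separated molecules: hence the minus sign.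

Where does the step end, then? It ends at a reaction energy of -46.1 kcal/mol between the separate, relaxed molecules of the two sides, in enthalpy at B3LYP-D3(BJ)/def2-TZVP//B3LYP-D3(BJ)/def2-SVP in the gas phase.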